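Read the two trienes as drawn, `[CH2:2]=[CH:6]/[CH:5]=[CH:1]\[C:7](=[CH2:3])C` and `[CH2:2]=[CH:6]/[CH:5]=[CH:1]\[C:7](=[CH2:3])C(F)(F)F`, and one thing differs: the group on C7, a methyl group in one and a trifluoromethyl group in the other. C2 and C3 are the two methylene ends, and the new bond C2-C3 closes between them. The drawn products each carry a six-membered ring. The double bonds shift round the chain: C7-C3, C5-C1 and C2-C6 drop to single bonds, while C1-C7 and C6-C5 rise to double bonds. The varied group sits on C7, one atom away from C3. It stands on neither end of the new bond, yet C7 itself takes part in two of the bonds that change, C7-C3 and C1-C7.

From the structures, the methyl member would serve as the reference, with a group expected to change little at the transition state. The forecaster reasoned that the trifluoromethyl group would pull density out of the C7-C3 double bond. That pull should make C3 more open to attack by C2, and it should ease the cyclic transition state relative to the reactant. The forecaster concluded that the trifluoromethyl member would have the lower barrier. The forecaster judged that the distance of the group from the new bond would limit the gap between the two barriers, and it put a figure on that gap.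

Energies are given in electronic energy at ωB97M-V/def2-TZVP//B3LYP-D3(BJ)/def2-SVP in the gas phase, unless something else is named, and a barrier is counted from the reactant at its lowest located minimum. On the order of the two members: the blind forecast that the trifluoromethyl member would have the lower barrier holds: the barrier in electronic energy above the reactant at its lowest located minimum at ωB97M-V/def2-TZVP//B3LYP-D3(BJ)/def2-SVP in the gas phase for the methyl member, 29.0 kcal/mol, is higher than that for the trifluoromethyl member, 25.5 kcal/mol. The blind forecast of 1.5 kcal/mol for the gap by which the trifluoromethyl member would lie below the other, both barriers taken in electronic energy above the reactant at its lowest located minimum at ωB97M-V/def2-TZVP//B3LYP-D3(BJ)/def2-SVP in the gas phase, came out 2.0 kcal/mol too small, which counts as a hit. Set side by side in the calculation, the barrier in electronic energy above the reactant at its lowest located minimum at ωB97M-V/def2-TZVP//B3LYP-D3(BJ)/def2-SVP in the gas phase of the methyl member lies 3.5 kcal/mol above that of the trifluoromethyl member.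

Now to the transition state of each member, and to the two ends of the new bond C2-C3. The charges are IAO charges and the bond orders are of Wiberg's kind, in the IAO basis, at B3LYP-D3(BJ)/def2-SVP. Side by side, the two members are about the same in the charge on C2 and the charge on C3, all at the transition state. Next comes the position of that saddle point on the path of each member: the transition state is central in both members. The step ends at the ring compounds `CC1=CC=CCC1` and `FC(F)(F)C1=CC=CCC1`, and for this pair the reaction energy in electronic energy between the separate, relaxed molecules of the two sides at ωB97M-V/def2-TZVP//B3LYP-D3(BJ)/def2-SVP in the gas phase for the trifluoromethyl member, -25.9 kcal/mol, is lower than that for the methyl member, -22.7 kcal/mol. Last comes the same pair of barriers in a second reading: the barrier in electronic energy above the reactant at its lowest located minimum at B3LYP-D3(BJ)/def2-SVP in the gas phase for the methyl member, 26.9 kcal/mol, is higher than that for the trifluoromethyl member, 24.0 kcal/mol.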